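We stand at the board with one reaction drawn twice, and we begin with what stays the same in both. The molecule `C/[CH:5]=[CH:3]/[CH:6]=[CH:4]/Cl` is common to the pair, a chain of four alkene carbons with a methyl group on C5 and a chlorine on C4. Its two ends meet the carbonyl group of an aldehyde. Here is the fluoro member as drawn: `C/[CH:5]=[CH:3]/[CH:6]=[CH:4]/Cl.FC[CH:2]=[O:9]>>C[C@H:5]1[CH:3]=[CH:6][C@@H:4](Cl)[C@@H:2](CF)[O:9]1`. Two bonds form, C4-C2 and C5-O9, and a ring of six atoms closes. C2-O9 drops to a single bond, C6-C3 rises to a double bond, and C4-C6 and C3-C5 drop to single bonds. The same atoms do the same work in the methoxymethyl member, whose aldehyde is `COCCC=O`.

Now, what have we changed? Only the chain on C2 differs. C2 is an atom that gains a bond, and both chains join it through a methylene carbon. In the fluoro member the fluorine stands on that carbon, next to C2. In the methoxymethyl member a second methylene comes in between, and the methoxy oxygen stands on it.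

What does this do to the barrier? Does the transition state respond at C4-C2, the bond that forms at the carbon carrying the chain? Does it respond at C5-O9, the bond that forms at the carbonyl oxygen? Where does each reaction end?

We need energies now, and unless something else is named, barriers are counted from the separated molecules and given in electronic energy, in the gas phase, at ωB97M-V/def2-TZVP//B3LYP-D3(BJ)/def2-SVP. Each member's transition state is the endo one; the exo paths are not compared here. Across the pair, from the fluoro member to the methoxymethyl member the barrier in electronic energy above the separated molecules at ωB97M-V/def2-TZVP//B3LYP-D3(BJ)/def2-SVP in the gas phase goes up by 2.3 kcal/mol, from 21.5 kcal/mol to 23.8 kcal/mol.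

Next we look at each member's transition state, taking C4-C2 and then C5-O9. For what comes here, the bond orders are of Wiberg's kind, in the IAO basis, at B3LYP-D3(BJ)/def2-SVP. How long is each of these bonds in each member, and how much of its change in bond order has each made? The two members are about the same in the C4-C2 distance, the C5-O9 distance, the share of its change in bond order that C4-C2 has made and the share of its change in bond order that C5-O9 has made, all at the transition state. And where on the path does each saddle point stand? The transition state is central in both members.

Now the end of the path, where the ring has closed. The reaction energy in electronic energy between the separate, relaxed molecules of the two sides at ωB97M-V/def2-TZVP//B3LYP-D3(BJ)/def2-SVP in the gas phase for the fluoro member, -30.9 kcal/mol, is lower than that for the methoxymethyl member, -29.7 kcal/mol.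

One more pair of barriers remains for us to set beside the first. The barrier in electronic energy above the separated molecules at B3LYP-D3(BJ)/def2-SVP in the gas phase for the methoxymethyl member, 18.4 kcal/mol, is higher than that for the fluoro member, 15.9 kcal/mol.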